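Start with the drawing, which is all a chemist has before any calculation: `C/[CH:9]=[CH:1]/[CH:3]=[CH2:5].C[C:7](C=O)=[CH2:4]>>C[C@H:9]1[CH:1]=[CH:3][CH2:5][C@:7](C)(C=O)[CH2:4]1`. In the first partner C9 carries a methyl group, and C5 at the other end of the chain is a bare methylene end. In the second partner C7 carries a methyl group and the formyl group, and C4 is a bare methylene end. Two bonds form, C5-C7 and C9-C4, and a ring of six atoms closes. C3-C1 rises to a double bond, while C1-C9, C5-C3 and C7-C4 each drop to a single bond. The step drawn here, read from left to right, is a Diels-Alder reaction.

The forecaster reasoned that the formyl group should make C4 the more electrophilic carbon. It reasoned that the methyl group on C9 should raise the orbital coefficient at C5. The drawn pairing of C9 with C4 was thought to be the less favoured one, so that pairing should add to the barrier. The forecaster reasoned that turning two pi bonds into two new single bonds and closing a ring should release energy. It thought that the quaternary centre at C7 would take some of that back.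

Now the numbers. Energies are given in electronic energy at ωB97M-V/def2-TZVP//B3LYP-D3(BJ)/def2-SVP in the gas phase and a barrier is counted from the separated molecules, unless something else is named. The calculation finds a barrier of 20.2 kcal/mol at ωB97M-V/def2-TZVP//B3LYP-D3(BJ)/def2-SVP in the gas phase, in electronic energy, above the separated molecules. On that climb, the blind forecast of 22.0 kcal/mol for the barrier in electronic energy above the separated molecules at ωB97M-V/def2-TZVP//B3LYP-D3(BJ)/def2-SVP in the gas phase was 1.8 kcal/mol too high, which counts as a hit.

Where does the count start? A second starting point gives a barrier of 18.7 kcal/mol at ωB97M-V/def2-TZVP//B3LYP-D3(BJ)/def2-SVP in the gas phase, in electronic energy, above the complex of the two partners. The two zeros can also be set side by side at the level of the geometry. The barrier in electronic energy at B3LYP-D3(BJ)/def2-SVP in the gas phase counted from the complex of the two partners and that counted from the separated molecules lie 0.2 kcal/mol apart, which counts as about the same. Keep basis-set superposition in mind: with a double-zeta basis, partners that sit close use each other's basis functions, so the complex and the saddle point both come out a few kcal/mol too low relative to the separated molecules.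

Now keep the geometries and change the method. On the geometries optimised at B3LYP-D3(BJ)/def2-SVP, the saddle point's and those of the minima on both sides, the barrier in electronic energy above the separated molecules in the gas phase comes to 13.5 kcal/mol at B3LYP-D3(BJ)/def2-SVP, 23.5 kcal/mol at B3LYP/6-31G(d), 19.2 kcal/mol at M06-2X/def2-TZVP, 11.6 kcal/mol at PBE0-D3(BJ)/def2-SVP and 20.2 kcal/mol at ωB97M-V/def2-TZVP. Set against the geometry's own level, in electronic energy in the gas phase, the change from B3LYP-D3(BJ)/def2-SVP to B3LYP/6-31G(d)//B3LYP-D3(BJ)/def2-SVP raises the barrier, counted from the separated molecules, by 10.0 kcal/mol. In electronic energy in the gas phase, the change from B3LYP-D3(BJ)/def2-SVP to M06-2X/def2-TZVP//B3LYP-D3(BJ)/def2-SVP raises the barrier, counted from the separated molecules, by 5.7 kcal/mol, and in electronic energy in the gas phase, the change from B3LYP-D3(BJ)/def2-SVP to PBE0-D3(BJ)/def2-SVP//B3LYP-D3(BJ)/def2-SVP lowers the barrier, counted from the separated molecules, by 1.9 kcal/mol.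

Solvent comes last, as a continuum around the molecules. The barrier, counted from the separated molecules, moves by 0.1 kcal/mol on the way from the gas phase into a conductor-like polarizable continuum model of toluene, at B3LYP-D3(BJ)/def2-SVP, in electronic energy: the two values count as about the same. The barrier, counted from the separated molecules, moves by 0.3 kcal/mol on the way from the gas phase into the SMD (solvation model based on density) continuum model of toluene, at B3LYP-D3(BJ)/def2-SVP, in electronic energy: the two values count as about the same. The barrier, counted from the separated molecules, moves by 0.2 kcal/mol on the way from the gas phase into a conductor-like polarizable continuum model of acetonitrile, at B3LYP-D3(BJ)/def2-SVP, in electronic energy: the two values count as about the same. The barrier, counted from the separated molecules, moves by 0.2 kcal/mol on the way from the gas phase into the SMD (solvation model based on density) continuum model of acetonitrile, at B3LYP-D3(BJ)/def2-SVP, in electronic energy: the two values count as about the same.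

Last comes where the step leads. The path ends with a reaction energy of -37.9 kcal/mol at ωB97M-V/def2-TZVP//B3LYP-D3(BJ)/def2-SVP in the gas phase, in electronic energy, between the minima at the two ends of the path. The path also has a reaction energy of -33.3 kcal/mol at B3LYP-D3(BJ)/def2-SVP in the gas phase, in electronic energy, between the minima at the two ends of the path. The step comes with a reaction energy of -41.6 kcal/mol at ωB97M-V/def2-TZVP//B3LYP-D3(BJ)/def2-SVP in the gas phase, in electronic energy, between the separate, relaxed molecules of the two sides. The blind forecast of -36.0 kcal/mol for the reaction energy in electronic energy between the separate, relaxed molecules of the two sides at ωB97M-V/def2-TZVP//B3LYP-D3(BJ)/def2-SVP in the gas phase was 5.6 kcal/mol too high.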